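Notes to self on one saddle point and the many numbers it carries. The reaction as drawn: `c1ccc([C:8]#[N+:2][S-:6])cc1.c1coc([C:3]#[CH:4])n1>>c1ccc(-[c:8]2[n:2][s:6][cH:4][c:3]2-c2ncco2)cc1`. C8 carries the phenyl ring and is bonded to N2, and N2 is bonded to S6. N2 bears the formal positive charge and S6 the formal negative one. In the other partner, C3 carries the oxazole ring, joined through the ring carbon between its oxygen and its nitrogen, while C4 carries only a hydrogen. C8-N2 and C3-C4 are both drawn triple. C8-C3 forms and S6-C4 forms, so the substituted alkyne carbon ends up bonded to C8 and the hydrogen-bearing one to sulfur. The product has a five-membered ring with nitrogen and sulfur as neighbours, and its phenyl and oxazole groups stand on adjacent ring carbons.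

As drawn, from left to right, this step is a 1,3-dipolar cycloaddition of a nitrile sulfide to an alkyne.

Open questions for this one saddle point: how high is the barrier, from where is it counted, how far does the number move with the level of theory, and what does a continuum medium do to it?

The setting, unless another is named: electronic energy, ωB97M-V/def2-TZVP//B3LYP-D3(BJ)/def2-SVP, the gas phase, with a barrier measured from the separated molecules. For this saddle point the calculation arrives at a barrier that comes to 7.3 kcal/mol in electronic energy above the separated molecules at ωB97M-V/def2-TZVP//B3LYP-D3(BJ)/def2-SVP in the gas phase.

The two partners also form a complex at the reactant end of the path, and that minimum is a second place to start the count. From there the step has a barrier that comes to 15.1 kcal/mol in electronic energy above the complex of the two partners at ωB97M-V/def2-TZVP//B3LYP-D3(BJ)/def2-SVP in the gas phase. How far apart do the two zeros lie at the level of the geometries? On that point, counted from the complex of the two partners the barrier in electronic energy at B3LYP-D3(BJ)/def2-SVP in the gas phase is 9.3 kcal/mol higher than counted from the separated molecules. Keep basis-set superposition in mind: with a double-zeta basis, partners that sit close use each other's basis functions, so the complex and the saddle point both come out a few kcal/mol too low relative to the separated molecules.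

Now the level of theory, with the structures held fixed. One set of structures, the saddle point and the minima on both sides as optimised at B3LYP-D3(BJ)/def2-SVP, gives a barrier in electronic energy above the separated molecules in the gas phase of 4.5 kcal/mol at B3LYP-D3(BJ)/def2-SVP, 6.7 kcal/mol at B3LYP-D3(BJ)/def2-TZVP, 9.0 kcal/mol at ωB97X-D/6-311+G(d,p), 10.0 kcal/mol at ωB97X-D/def2-TZVP and 7.3 kcal/mol at ωB97M-V/def2-TZVP. Next, each shift against the level of the geometries. First, going from B3LYP-D3(BJ)/def2-SVP to B3LYP-D3(BJ)/def2-TZVP//B3LYP-D3(BJ)/def2-SVP, in electronic energy in the gas phase, raises the barrier, counted from the separated molecules, by 2.2 kcal/mol. Then, going from B3LYP-D3(BJ)/def2-SVP to ωB97X-D/6-311+G(d,p)//B3LYP-D3(BJ)/def2-SVP, in electronic energy in the gas phase, raises the barrier, counted from the separated molecules, by 4.5 kcal/mol. Finally, going from B3LYP-D3(BJ)/def2-SVP to ωB97X-D/def2-TZVP//B3LYP-D3(BJ)/def2-SVP, in electronic energy in the gas phase, raises the barrier, counted from the separated molecules, by 5.5 kcal/mol.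

Continuum media come last. Acetonitrile first: at B3LYP-D3(BJ)/def2-SVP, in electronic energy, a conductor-like polarizable continuum model of acetonitrile in place of the gas phase raises the barrier, counted from the separated molecules, by 2.8 kcal/mol. Its second model: at B3LYP-D3(BJ)/def2-SVP, in electronic energy, the SMD (solvation model based on density) continuum model of acetonitrile in place of the gas phase raises the barrier, counted from the separated molecules, by 3.0 kcal/mol. Toluene next: at B3LYP-D3(BJ)/def2-SVP, in electronic energy, a conductor-like polarizable continuum model of toluene in place of the gas phase raises the barrier, counted from the separated molecules, by 1.4 kcal/mol. Its second model: at B3LYP-D3(BJ)/def2-SVP, in electronic energy, the SMD (solvation model based on density) continuum model of toluene in place of the gas phase raises the barrier, counted from the separated molecules, by 2.5 kcal/mol.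

Where does the step lead? The path shows a reaction energy of -71.3 kcal/mol in electronic energy between the minima at the two ends of the path at B3LYP-D3(BJ)/def2-SVP in the gas phase. The step has a reaction energy of -80.6 kcal/mol in electronic energy between the minima at the two ends of the path at ωB97M-V/def2-TZVP//B3LYP-D3(BJ)/def2-SVP in the gas phase.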